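In the reactant `C[C:1](/[NH+]=[N:6]/O)=[CH:7]/[CH2-:5]`, C1 carries a methyl group and a protonated nitrogen, drawn with a positive formal charge. That nitrogen is doubly bonded to N6, and N6 bears a hydroxyl group. On its other side C1 is drawn with a double bond to C7, and C7 is joined to the terminal methylene carbon C5, which is drawn with a negative formal charge. C5 and N6 stand at the two ends of a chain of five atoms, so a bond between them closes a ring. In the product `C[C:1]1=[CH:7][CH2:5][N:6](O)N1` the formal charges are gone, and N6 keeps its hydroxyl group while it is singly bonded to C5 and to the neighbouring nitrogen. The one new bond of the step is C5-N6, which forms; at the saddle point the reacting atoms make up a ring of five atoms. The saddle point and the minima on both sides of it were optimised at B3LYP-D3(BJ)/def2-SVP in the gas phase, and every other level enters as a single point on those structures. How high is the barrier to this ring closure, and how much does that number move when the level is changed? One convention comes before any energy: barriers are counted from the minimum at the reactant end of the path; unless something else is named they are given in electronic energy, in the gas phase, at B3LYP-D3(BJ)/def2-SVP. The dispersion term is taken by itself at the start: at B3LYP-D3(BJ)/def2-SVP, in electronic energy, the D3(BJ) dispersion term moves the barrier, counted from the minimum at the reactant end of the path, by 0.6 kcal/mol, which counts as about the same. Next comes the change of level on the same structures: going from B3LYP-D3(BJ)/def2-SVP to M06-2X/def2-TZVP//B3LYP-D3(BJ)/def2-SVP, in electronic energy in the gas phase, moves the barrier, counted from the minimum at the reactant end of the path, by 0.5 kcal/mol, which counts as about the same. For the remaining level, going from B3LYP-D3(BJ)/def2-SVP to ωB97M-V/def2-TZVP//B3LYP-D3(BJ)/def2-SVP, in electronic energy in the gas phase, lowers the barrier, counted from the minimum at the reactant end of the path, by 2.4 kcal/mol. The barriers themselves stand side by side in this way: keeping the structures of the saddle point and of the minima on both sides as B3LYP-D3(BJ)/def2-SVP gave them, the barrier in electronic energy above the minimum at the reactant end of the path in the gas phase is 16.4 kcal/mol at B3LYP-D3(BJ)/def2-SVP, 17.0 kcal/mol at B3LYP/def2-SVP, 16.0 kcal/mol at M06-2X/def2-TZVP and 14.1 kcal/mol at ωB97M-V/def2-TZVP.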